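The step as drawn: `COC(OC)/[CH:7]=[CH:1]/[CH2:8][O:4][C:9](C(F)(F)F)=[NH:3]>>COC(OC)[C@H:7]([CH:1]=[CH2:8])[NH:3][C:9](C(F)(F)F)=[O:4]`. Ahead of any energy, what do the structures themselves tell? C9 carries the trifluoromethyl group and is joined to O4 by a single bond and to N3 by a double bond. O4 is bonded to the methylene carbon C8. C8 is joined to C1, and C1 is double-bonded to C7. C7 carries a carbon with two methoxy groups.

Which bonds have to change? N3-C7 forms and O4-C8 breaks. C9-O4 rises to a double bond, and so does C8-C1. N3-C9 drops to a single bond, and so does C1-C7. In the product, C7 bears N3, C1 and the carbon with the two methoxy groups. As drawn, from left to right, this step is a [3,3]-sigmatropic rearrangement of an allylic imidate to an amide (the Overman type).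

What has to be known about any barrier for this step? The level comes with it, and so does the origin of the geometries. The saddle point and the minima on both sides were optimised at B3LYP-D3(BJ)/def2-SVP. At that saddle point the reacting atoms form a ring of six atoms, in a chair. Every further level is a single point on those geometries. How high is the barrier at the geometry's own level? What do the other levels give for this saddle point, and by how much do their barriers differ?

Unless something else is named, barriers are counted from the reactant at its lowest located minimum and given in electronic energy, in the gas phase, at B3LYP-D3(BJ)/def2-SVP. The step faces a 28.8 kcal/mol barrier above the reactant at its lowest located minimum, in electronic energy at B3LYP-D3(BJ)/def2-SVP in the gas phase. A single point on these geometries yields a 32.8 kcal/mol barrier above the reactant at its lowest located minimum, in electronic energy at B3LYP/def2-SVP//B3LYP-D3(BJ)/def2-SVP in the gas phase. A second one brings a 34.8 kcal/mol barrier above the reactant at its lowest located minimum, in electronic energy at ωB97M-V/def2-TZVP//B3LYP-D3(BJ)/def2-SVP in the gas phase. The third comes to a 35.9 kcal/mol barrier above the reactant at its lowest located minimum, in electronic energy at ωB97X-D/def2-TZVP//B3LYP-D3(BJ)/def2-SVP in the gas phase.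

Now the reaction energies. Reactant and product are separated by a reaction energy of -21.7 kcal/mol between the reactant and the product, each at its lowest located minimum, in electronic energy at B3LYP-D3(BJ)/def2-SVP in the gas phase. The first single point yields a reaction energy of -20.5 kcal/mol between the reactant and the product, each at its lowest located minimum, in electronic energy at B3LYP/def2-SVP//B3LYP-D3(BJ)/def2-SVP in the gas phase. The second brings a reaction energy of -19.1 kcal/mol between the reactant and the product, each at its lowest located minimum, in electronic energy at ωB97M-V/def2-TZVP//B3LYP-D3(BJ)/def2-SVP in the gas phase. The third comes to a reaction energy of -20.0 kcal/mol between the reactant and the product, each at its lowest located minimum, in electronic energy at ωB97X-D/def2-TZVP//B3LYP-D3(BJ)/def2-SVP in the gas phase.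

How large is each shift in the barrier, level by level? At B3LYP-D3(BJ)/def2-SVP, in electronic energy, the D3(BJ) dispersion term lowers the barrier, counted from the reactant at its lowest located minimum, by 4.0 kcal/mol. For the second single point, going from B3LYP-D3(BJ)/def2-SVP to ωB97M-V/def2-TZVP//B3LYP-D3(BJ)/def2-SVP, in electronic energy in the gas phase, raises the barrier, counted from the reactant at its lowest located minimum, by 6.0 kcal/mol. And for the third, going from B3LYP-D3(BJ)/def2-SVP to ωB97X-D/def2-TZVP//B3LYP-D3(BJ)/def2-SVP, in electronic energy in the gas phase, raises the barrier, counted from the reactant at its lowest located minimum, by 7.1 kcal/mol.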